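Two bonds have to be made in `O=[C:4]=[CH:3]Br.CCC[CH:2]=[O:7]>>CCC[C@H:2]1[C@@H:3](Br)[C:4](=O)[O:7]1`: C3-C2 forms and C4-O7 forms. As drawn, from left to right, this step is a [2+2] cycloaddition of a ketene with a carbonyl compound to a beta-lactone. No bond breaks outright in the drawn change: C3-C4 drops to a single bond and C2-O7 drops to a single bond. The ketene partner is bromoketene, `O=[C:4]=[CH:3]Br`. Its C4 is doubly bonded to C3 and to an unlabelled oxygen, and it bears no hydrogen. Its C3 carries one bromine atom and one hydrogen atom. The carbonyl partner is butanal, `CCC[CH:2]=[O:7]`, an aldehyde. Its C2 carries an unbranched propyl chain and one hydrogen atom, and it is doubly bonded to O7. In the pairing as drawn, the new carbon-carbon bond links the bromine-bearing carbon of the ketene to the propyl-bearing carbon of the aldehyde, and the new carbon-oxygen bond links the carbonyl carbon of the ketene to the aldehyde oxygen. The carbon-bromine bond and the propyl chain stay as they are in the drawn change. The product, `CCC[C@H:2]1[C@@H:3](Br)[C:4](=O)[O:7]1`, has a new four-membered ring made up of O7, C2, C3 and C4. In it, C4 bears the ring oxygen O7 and an exocyclic carbonyl oxygen, C3 bears bromine and hydrogen, and C2 bears the propyl chain and hydrogen. The reactants contain no stereocentre; C2 and C3 are stereocentres in the drawn product, each with a defined configuration. Gas phase, electronic energies, barriers from the separated molecules; the geometries come from B3LYP-D3(BJ)/def2-SVP. Between B3LYP-D3(BJ)/def2-SVP and B3LYP-D3(BJ)/def2-TZVP this step's barrier moves by +3.0 kcal/mol: from 19.9 kcal/mol to 22.9 kcal/mol. The 357 steps of its class computed alike show +3.0 kcal/mol in the median for that change, eight of ten between +2.2 kcal/mol and +4.1 kcal/mol: this step lies inside that span. Add the class's median to a barrier at B3LYP-D3(BJ)/def2-SVP: in eight of ten or more of these steps the sum lay within 1.1 kcal/mol of the barrier at B3LYP-D3(BJ)/def2-TZVP; on a next step of the class allow for as much. On this step itself 19.9 kcal/mol with the median added gives 22.9 kcal/mol, 0.0 kcal/mol from the 22.9 kcal/mol at B3LYP-D3(BJ)/def2-TZVP: within that allowance.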